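As drawn, `C=CC[N:6]=[N+:7]=[N-:8].Brc1ccc([C:1]#[CH:3])cc1>>C=CC[n:6]1[n:7][n:8][cH:3][c:1]1-c1ccc(Br)cc1` puts an allyl group on N6 of the azide and a para-bromophenyl ring on C1 of the alkyne, with a lone hydrogen on C3. The step drawn here, read from left to right, is a 1,3-dipolar cycloaddition of an azide to an alkyne. Two bonds form, N6-C1 and N8-C3. The product ring holds five atoms, three nitrogens and two carbons, with the allyl and bromophenyl groups on adjacent atoms.

From these structures one would expect conjugation with the aryl ring to activate the alkyne mildly. The forecaster thought that the para bromine would lower the alkyne's empty orbital somewhat. The forecaster assumed that placing the aryl ring and the allyl group on adjacent positions would raise the barrier slightly. The allyl group on N6 was expected to change the electronics only slightly. For the overall change, the forecaster reasoned that exchanging a carbon-carbon pi bond and the azide's pi system for two new sigma bonds and a stabilised ring would make the step strongly downhill. It thought that the adjacent groups in the product would trim that gain slightly.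

For the energies that follow, here the level is ωB97M-V/def2-TZVP//B3LYP-D3(BJ)/def2-SVP in the gas phase, energies are told in electronic energy and a barrier is measured from the separated molecules, save where something else is named. The calculation gives a barrier of 18.2 kcal/mol above the separated molecules, in electronic energy at ωB97M-V/def2-TZVP//B3LYP-D3(BJ)/def2-SVP in the gas phase. The blind forecast of 25.0 kcal/mol for the barrier in electronic energy above the separated molecules at ωB97M-V/def2-TZVP//B3LYP-D3(BJ)/def2-SVP in the gas phase was 6.8 kcal/mol too high.

The level of theory comes next. Level after level on the same structures (the saddle point and the minima on both sides, from B3LYP-D3(BJ)/def2-SVP), the barrier in electronic energy above the separated molecules in the gas phase reads 12.1 kcal/mol at B3LYP-D3(BJ)/def2-SVP, 16.0 kcal/mol at M06-2X/6-31G(d), 20.8 kcal/mol at M06-2X/def2-TZVP, 20.2 kcal/mol at ωB97X-D/def2-TZVP and 18.2 kcal/mol at ωB97M-V/def2-TZVP. Against the level that supplied the geometries, going from B3LYP-D3(BJ)/def2-SVP to M06-2X/6-31G(d)//B3LYP-D3(BJ)/def2-SVP, in electronic energy in the gas phase, raises the barrier, counted from the separated molecules, by 3.9 kcal/mol. On the same comparison, going from B3LYP-D3(BJ)/def2-SVP to M06-2X/def2-TZVP//B3LYP-D3(BJ)/def2-SVP, in electronic energy in the gas phase, raises the barrier, counted from the separated molecules, by 8.7 kcal/mol. Likewise, going from B3LYP-D3(BJ)/def2-SVP to ωB97X-D/def2-TZVP//B3LYP-D3(BJ)/def2-SVP, in electronic energy in the gas phase, raises the barrier, counted from the separated molecules, by 8.1 kcal/mol.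

Continuum media come last. To start, the barrier, counted from the separated molecules, rises by 2.0 kcal/mol on the way from the gas phase into a conductor-like polarizable continuum model of acetonitrile, at B3LYP-D3(BJ)/def2-SVP, in electronic energy. Alongside it, the barrier, counted from the separated molecules, moves by 0.8 kcal/mol on the way from the gas phase into the SMD (solvation model based on density) continuum model of acetonitrile, at B3LYP-D3(BJ)/def2-SVP, in electronic energy: the two values count as about the same. Then, the barrier, counted from the separated molecules, rises by 1.2 kcal/mol on the way from the gas phase into a conductor-like polarizable continuum model of toluene, at B3LYP-D3(BJ)/def2-SVP, in electronic energy. Last of the four, the barrier, counted from the separated molecules, moves by 0.1 kcal/mol on the way from the gas phase into the SMD (solvation model based on density) continuum model of toluene, at B3LYP-D3(BJ)/def2-SVP, in electronic energy: the two values count as about the same.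

The step closes with a reaction energy of -69.6 kcal/mol between the minima at the two ends of the path, in electronic energy at ωB97M-V/def2-TZVP//B3LYP-D3(BJ)/def2-SVP in the gas phase. Beside it stands a reaction energy of -67.1 kcal/mol between the minima at the two ends of the path, in electronic energy at B3LYP-D3(BJ)/def2-SVP in the gas phase. Last comes a reaction energy of -74.8 kcal/mol between the separate, relaxed molecules of the two sides, in electronic energy at ωB97M-V/def2-TZVP//B3LYP-D3(BJ)/def2-SVP in the gas phase. The blind forecast of -60.0 kcal/mol for the reaction energy in electronic energy between the separate, relaxed molecules of the two sides at ωB97M-V/def2-TZVP//B3LYP-D3(BJ)/def2-SVP in the gas phase was 14.8 kcal/mol too high.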